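`CC(=O)O[C:4]([CH2:8][O:5][CH:1]=[CH2:2])=[CH2:3]`

Look at what hangs on the reacting atoms. An acetate group sits on C4, bound through its own oxygen, and here is the whole step as drawn: `CC(=O)O[C:4]([CH2:8][O:5][CH:1]=[CH2:2])=[CH2:3]>>CC(=O)O[C:4](=[CH2:8])[CH2:3][CH2:2][CH:1]=[O:5]`. What else is attached to C4? It has a double bond to C3, a methylene end, and a single bond to C8, a methylene group that leads on to the ether oxygen O5. On the far side of O5 stands a vinyl group: C1 is its inner carbon, bonded to O5, and C2 is its methylene end. So you have a chain of six atoms, in the sequence C3, C4, C8, O5, C1, C2, with a double bond at each end. The reactant is an allyl vinyl ether with the acetate on the middle carbon of its allyl part.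

What can such a chain do? Its two ends, C2 and C3, are bonded only to their double-bond partners and to hydrogen, and in the product they are joined to each other. So C2-C3 forms. Which bond is lost? O5-C8 breaks, and O5 becomes the oxygen of an aldehyde on C1. The double bonds shift along the chain as well. On the one side C1-O5 rises to a double bond and C2-C1 drops to a single bond. On the other side C8-C4 rises to a double bond and C4-C3 drops to a single bond. This is a Claisen rearrangement, and the acetate group stays on C4 on both sides of the arrow. At the saddle point the reacting atoms form a ring of six atoms, in a chair shape.

How high is the barrier to this step? No structure was relaxed in a solvent: each number there rests on single points at the gas-phase geometries and is set against the gas phase; energies are electronic, at B3LYP-D3(BJ)/def2-SVP, the barrier counted from the minimum at the reactant end of the path; 0.5 kcal/mol or less counts as about the same. For this rearrangement the calculation gives a barrier of 27.4 kcal/mol in the gas phase. In acetonitrile the conductor-like model raises the barrier by 0.2 kcal/mol and SMD raises it by 0.3 kcal/mol: both count as about the same as in the gas phase. In toluene the conductor-like model raises the barrier by 0.1 kcal/mol and SMD lowers it by 0.1 kcal/mol: both count as about the same as in the gas phase. Acetonitrile and toluene leave the barrier about where the other does, 0.1 kcal/mol apart, both in the conductor-like model. The charges are IAO charges. The labelled atoms are the five carbons C1, C2, C3, C4 and C8 and the oxygen O5, and at them C2-C3 forms, O5-C8 breaks, C1-O5 and C8-C4 rise to double bonds, and C2-C1 and C4-C3 drop to single bonds. Signs aside, the labelled atoms bear about as much charge at the transition state as at the reactant end of the path. In every 100 steps computed alike whose labelled atoms bear about as much charge, signs aside, at the transition state, acetonitrile in the conductor-like model lowers the barrier in 51, raises it in 16 and leaves it about the same in 33: this step belongs to the 33 with about the same barrier; in SMD acetonitrile leaves this step's barrier about the same.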